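`CC(C)[O-:5].CC(C)[CH2:1][Br:6]`

C1 is a methylene carbon that carries Br6 and is bonded to a carbon bearing two methyl groups. O5 carries the negative charge and is bonded to a carbon that also bears two methyl groups. Both partners are therefore branched, each one atom away from its reacting atom. The reaction as drawn is `CC(C)[O-:5].CC(C)[CH2:1][Br:6]>>CC(C)[O:5][CH2:1]C(C)C.[Br-:6]`. The bond O5-C1 forms and the bond C1-Br6 breaks. The product is an ether with O5 between C1 and the carbon with the two methyl groups. The left side has one negative charge, and so does the right side, where it stands on Br6 as free bromide.

The step drawn here, read from left to right, is a bimolecular nucleophilic substitution of an alkyl halide by an anion.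

From the structures one would expect the branch next to C1 to obstruct the approach of O5 and to push the barrier up noticeably. The forecaster reasoned that the branching on the alkoxide would add to this. The forecaster judged that the anion would stay quite reactive in a polar medium. The combined effect should be a barrier above that of unbranched partners. For the energy of the whole step, the forecaster reasoned that charge would move from a compact oxygen onto a large bromide. It expected a strong carbon-oxygen bond to replace a weaker carbon-bromine bond. Both changes should make the step clearly exothermic.

Now for the climb itself. The level is ωB97M-V/def2-TZVP//B3LYP-D3(BJ)/ma-def2-SVP (with p functions on hydrogen) in a conductor-like polarizable continuum model of acetonitrile, the energies are given in electronic energy and a barrier is counted from the separated molecules, unless something else is named; the geometries were optimised in that medium too. The calculation gives a barrier that comes to 6.0 kcal/mol in electronic energy above the separated molecules at ωB97M-V/def2-TZVP//B3LYP-D3(BJ)/ma-def2-SVP (with p functions on hydrogen) in a conductor-like polarizable continuum model of acetonitrile. The blind forecast of 27.0 kcal/mol for the barrier in electronic energy above the separated molecules at ωB97M-V/def2-TZVP//B3LYP-D3(BJ)/ma-def2-SVP (with p functions on hydrogen) in a conductor-like polarizable continuum model of acetonitrile turned out 21.0 kcal/mol too high.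

Two partners can also meet first and form a complex, and that complex is a second place to start the count. Starting there, the path shows a barrier that comes to 9.2 kcal/mol in electronic energy above the complex of the two partners at ωB97M-V/def2-TZVP//B3LYP-D3(BJ)/ma-def2-SVP (with p functions on hydrogen) in a conductor-like polarizable continuum model of acetonitrile. The gap between the two starting points can also be read at the level of the geometries. Counted from the complex of the two partners the barrier in electronic energy at B3LYP-D3(BJ)/ma-def2-SVP (with p functions on hydrogen) in a conductor-like polarizable continuum model of acetonitrile is 2.6 kcal/mol higher than counted from the separated molecules. The depth of the complex is no sharp number here: in a double-zeta basis close partners borrow each other's basis functions, and that lowers both the complex and the transition state by a few kcal/mol against the separated molecules.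

Next comes the choice of functional, with the structures left as they are. On the geometries optimised at B3LYP-D3(BJ)/ma-def2-SVP (with p functions on hydrogen), the saddle point's and those of the minima on both sides, the barrier in electronic energy above the separated molecules in a conductor-like polarizable continuum model of acetonitrile comes to 5.1 kcal/mol at B3LYP-D3(BJ)/ma-def2-SVP (with p functions on hydrogen), 6.9 kcal/mol at M06-2X/def2-TZVP, 7.1 kcal/mol at ωB97X-D/def2-TZVP and 6.0 kcal/mol at ωB97M-V/def2-TZVP.

Last comes the surrounding medium. The barrier, counted from the separated molecules, rises by 21.0 kcal/mol on the way from the gas phase into a conductor-like polarizable continuum model of acetonitrile, at B3LYP-D3(BJ)/ma-def2-SVP (with p functions on hydrogen), both on the geometries optimised in a conductor-like polarizable continuum model of acetonitrile, in electronic energy. With a different medium, the barrier, counted from the separated molecules, rises by 19.0 kcal/mol on the way from the gas phase into a conductor-like polarizable continuum model of dichloromethane, at B3LYP-D3(BJ)/ma-def2-SVP (with p functions on hydrogen), both on the geometries optimised in a conductor-like polarizable continuum model of acetonitrile, in electronic energy. With a third medium, the barrier, counted from the separated molecules, rises by 21.4 kcal/mol on the way from the gas phase into a conductor-like polarizable continuum model of water, at B3LYP-D3(BJ)/ma-def2-SVP (with p functions on hydrogen), both on the geometries optimised in a conductor-like polarizable continuum model of acetonitrile, in electronic energy.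

Where does the step lead? The path ends with a reaction energy of -52.3 kcal/mol in electronic energy between the minima at the two ends of the path at ωB97M-V/def2-TZVP//B3LYP-D3(BJ)/ma-def2-SVP (with p functions on hydrogen) in a conductor-like polarizable continuum model of acetonitrile. The geometry's own level has a reaction energy of -49.5 kcal/mol in electronic energy between the minima at the two ends of the path at B3LYP-D3(BJ)/ma-def2-SVP (with p functions on hydrogen) in a conductor-like polarizable continuum model of acetonitrile. The two sides show a reaction energy of -54.6 kcal/mol in electronic energy between the separate, relaxed molecules of the two sides at ωB97M-V/def2-TZVP//B3LYP-D3(BJ)/ma-def2-SVP (with p functions on hydrogen) in a conductor-like polarizable continuum model of acetonitrile. The blind forecast of -20.0 kcal/mol for the reaction energy in electronic energy between the separate, relaxed molecules of the two sides at ωB97M-V/def2-TZVP//B3LYP-D3(BJ)/ma-def2-SVP (with p functions on hydrogen) in a conductor-like polarizable continuum model of acetonitrile turned out 34.6 kcal/mol too high.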